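What did the forecaster have to go on, and what was kept from it? It had the two drawn molecules, the list of bonds that change, and the question; it had no computed length, no bond order and no energy. To fix the names, partner A is `[O:6]=[CH:3]O`, which bears C3 and O6, and partner B is `C/[N:4]=[N:5]/N`, which bears N4 and N5. As drawn, partner A has a hydroxyl group on C3, and in partner B a methyl group stands on N4 and an amino group on N5. The whole change is `O[CH:3]=[O:6].C/[N:4]=[N:5]/N>>C[N:4]1[O:6][CH:3](O)[N:5]1N`. N5-C3 forms and N4-O6 forms, so a ring closes that holds one carbon, one oxygen and two nitrogens, as the product `CN1OC(O)N1N` is drawn.

From these structures the forecaster reasoned that two double bonds adding across one another should be disfavoured by their orbitals. It expected the closure to avoid a symmetric geometry and to run unevenly within a single saddle point. The forecaster thought that C3 would be the electrophilic atom of the carbonyl group. It mistakenly reasoned that the lone pair of the amino group, which in fact donates through the double bond to the far nitrogen N4, should make N5 the nucleophilic nitrogen. The bond from N5 to C3 was therefore expected to be close to its final length at the saddle point, and the bond from N4 to O6 was expected to be still stretched. The forecaster argued that the product would trade two pi bonds for a small ring of weak single bonds. A costly product should, it thought, place the saddle point late on the path. The same considerations were expected to add up to the barrier that it named.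

What has to be known before anything else? The geometry of the saddle point, where the reacting atoms form a ring of four atoms. For the carbon-nitrogen contact the optimised structure has an N5-C3 distance of 1.62 Å at the transition state, against an N5-C3 distance of 1.47 Å at the product end of the path. On this length, the blind forecast of 1.75 Å for N5-C3 at the transition state was 0.13 Å too long, which counts as a hit. What of the other contact across the ring? There the structure shows an N4-O6 distance of 2.00 Å, beside an N4-O6 distance of 1.46 Å at the product end of the path. The blind forecast of 2.05 Å for N4-O6 at the transition state was 0.05 Å too long, which counts as a hit.

Lengths alone do not tell how much bonding is present, and a second measure is needed. A word on definitions: by bond order is meant the Wiberg bond order in the IAO basis, by charge the IAO charge, at B3LYP-D3(BJ)/def2-SVP. By that measure, the bond order of N5-C3 at the transition state, 0.70, is larger than that of N4-O6, 0.42. The two bonds drawn double in the reactants can be asked about as well: the saddle point has C3-O6 with a bond order of 1.14 at the transition state and N5-N4 with a bond order of 1.31. How much of the way is that for each new bond? In the calculation, N5-C3 has made 74% of its change in bond order, and N4-O6 has made 44% of its change in bond order. As a single figure, on average the two forming bonds stand at 59% of their change in bond order. Where on the path does this place the saddle point? On that question, the blind forecast that the transition state would be late does not hold: the saddle point is central.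

Does charge pass between the molecules on the way? Computed charges say that partner B has given up 0.18 e of charge at the transition state. On the oxygen the calculation finds -0.44 e on O6 at the reactant end of the path and -0.58 e on O6 at the transition state.

Only the energy remains, and an energy means nothing until its convention is fixed: what follows is electronic energy at ωB97M-V/def2-TZVP on geometries from B3LYP-D3(BJ)/def2-SVP in the gas phase wherever nothing else is named, with each barrier counted from the complex of the two partners. How costly is the product end? The two minima are separated by a 50.3 kcal/mol reaction energy in electronic energy between the minima at the two ends of the path at ωB97M-V/def2-TZVP//B3LYP-D3(BJ)/def2-SVP in the gas phase. What does it take to bring each molecule into its shape at the saddle point? Here the electronic distortion energy of partner A at B3LYP-D3(BJ)/def2-SVP in the gas phase, 33.6 kcal/mol, is larger than that of partner B, 28.8 kcal/mol. How high, finally, is the saddle point itself? The path passes over a barrier of 87.4 kcal/mol in electronic energy above the complex of the two partners at ωB97M-V/def2-TZVP//B3LYP-D3(BJ)/def2-SVP in the gas phase. Set against that number, the blind forecast of 40.0 kcal/mol for the barrier in electronic energy above the complex of the two partners at ωB97M-V/def2-TZVP//B3LYP-D3(BJ)/def2-SVP in the gas phase was 47.4 kcal/mol too low.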